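What happens when this diazo compound meets this nitroalkene, and how high is the barrier?

Let us read the drawing slowly: `CC[CH:1]=[N+:9]=[N-:7].C[C:3]([N+](=O)[O-])=[CH2:6]>>CC[C@@H:1]1[N:9]=[N:7][C@:3](C)([N+](=O)[O-])[CH2:6]1`. Take the groups on the reacting atoms. In `CC[CH:1]=[N+:9]=[N-:7]`, C1 carries an ethyl group and one hydrogen. C1 is double-bonded to N9, which bears a positive formal charge, and N9 is double-bonded to N7 at the end of the chain, which bears a negative one. In `[CH2:6]=[C:3](C)[N+](=O)[O-]`, C3 carries a methyl group and the nitro group, while C6 is a methylene end with nothing on it but its two hydrogens. C3 and C6 share the double bond.

Now look at the other side of the arrow, `CC[C@H:1]1[CH2:6][C@@:3](C)([N+](=O)[O-])[N:7]=[N:9]1`. C1 is bonded to C6, and N7 is bonded to C3. So the carbon with the ethyl group has joined the methylene end, and the terminal nitrogen has joined the carbon that holds the methyl and nitro groups. Two bonds form, C1-C6 and N7-C3, in the same step. C1-N9 drops to a single bond, and C6-C3 drops to a single bond. N9 and N7 are joined by a bond drawn double, and neither carries a formal charge in the product, while the nitro group keeps its own charges as drawn. Every atom of both reactants is still there, and nothing leaves.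

The product is a five-membered ring, running C1, N9, N7, C3, C6 and back to C1. C1 and C3 are stereocentres in it: C1 keeps its ethyl group, and C3 keeps its methyl and nitro groups. The reacting atoms form a ring of five atoms at the transition state. What does that saddle point cost?

Energies are electronic, at B3LYP-D3(BJ)/def2-SVP; the barrier is counted from the complex of the two partners; each number in a solvent rests on single points at the gas-phase geometries and is set against the gas phase; 0.5 kcal/mol or less counts as about the same. For this addition the calculation finds a barrier of 8.7 kcal/mol in the gas phase. Acetonitrile lowers the barrier by 2.8 kcal/mol in the conductor-like model and lowers it by 2.5 kcal/mol in SMD. Toluene lowers the barrier by 1.4 kcal/mol in the conductor-like model and lowers it by 1.0 kcal/mol in SMD. In the conductor-like model the barrier comes out 1.4 kcal/mol lower in acetonitrile than in toluene. Charges are IAO charges. The labelled atoms are the five ring atoms as drawn, C1, N9 and N7 from the diazo compound and C3 and C6 from the nitroalkene: C1-C6 and N7-C3 form, C1-N9 and C6-C3 drop to single bonds, and N9-N7 is drawn double on both sides. Signs aside, the labelled atoms bear 0.32 e less charge at the transition state than at the reactant end of the path. Of every 100 steps computed alike whose labelled atoms bear over 0.10 e less charge, signs aside, at the transition state, acetonitrile in the conductor-like model lowers the barrier in 31, leaves it about the same in 38 and raises it in 31: this step is one of the 31 with the lower barrier; in SMD acetonitrile lowers this step's barrier.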